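The bonds to be made and broken are read from the drawing: `[CH2:1]=[O+:5][O-:6].c1ccc(C[CH:4]=[CH2:7])cc1>>c1ccc(C[C@H:4]2[CH2:1][O:5][O:6][CH2:7]2)cc1`. As drawn, from left to right, this step is a 1,3-dipolar cycloaddition of a carbonyl oxide to an alkene. Two bonds form, C1-C4 and O6-C7, each joining an atom of one reactant to an atom of the other. On the left, the carbonyl oxide is a chain of three heavy atoms: C1, a methylene carbon with two hydrogens, is double-bonded to O5, and O5 is single-bonded to the terminal O6. O5 bears a formal positive charge and O6 a formal negative charge, and the molecule is neutral overall. The other reactant is allylbenzene, whose double bond joins C4 and C7. C4 carries one hydrogen and the benzyl group, a methylene carbon linked to a phenyl ring, while C7 is a terminal methylene carbon with two hydrogens. C1-O5 drops to a single bond, and C4-C7 drops to a single bond. The product is a five-membered ring of three carbons and two adjacent oxygens, a cyclic peroxide with a benzyl substituent and no formal charges. In it, C4 is bonded to C1, C7, one hydrogen and the benzyl group, C1 is also bonded to O5, and C7 is also bonded to O6. The comparison is of electronic energies in the gas phase; each reaction energy is taken between the separate, relaxed molecules of the two sides; one set of geometries, optimised at B3LYP-D3(BJ)/def2-SVP, serves both levels. From B3LYP-D3(BJ)/def2-SVP to B3LYP-D3(BJ)/def2-TZVP this step's reaction energy goes from -67.5 kcal/mol to -61.0 kcal/mol: the reaction energy shifts by +6.5 kcal/mol. In this class, with 241 steps counted, the same change of level shifts the reaction energy by +7.1 kcal/mol in the median, by +6.5 kcal/mol to +8.1 kcal/mol in eight of ten; this step is among those counted and lies at the lower end of that span. With a further step of this class in hand, its reaction energy at B3LYP-D3(BJ)/def2-SVP plus 7.1 kcal/mol stands for the one at B3LYP-D3(BJ)/def2-TZVP, allowing 1.0 kcal/mol, that span's farthest reach from its median; the margin tells how well the one level can stand in for the other in this class, not how accurate either is. On this step: -67.5 kcal/mol plus 7.1 kcal/mol gives -60.4 kcal/mol, against -61.0 kcal/mol at B3LYP-D3(BJ)/def2-TZVP, 0.6 kcal/mol away, inside the margin. On the same geometries the more reliable ωB97M-V/def2-TZVP gives this step a reaction energy of -70.8 kcal/mol.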